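A: Start with what is drawn. The reactant is `C/C(O)=C(\C)CNC=O`, with labels `C/[C:3](O)=[C:4](\C)C[NH:5][CH:9]=O`. C3 carries a hydroxyl group and a methyl group and is doubly bonded to C4. C4 carries a methyl group and a methylene group, and that methylene leads to N5. N5 bears a hydrogen and the formyl carbon C9.

B: And the product?

A: It is `C[C@:3](O)([CH:9]=O)[C@:4]1(C)C[NH:5]1`. The formyl group now sits on C3, and N5 is bonded to C4, so a three-membered ring of C4, the methylene carbon and N5 closes. In bonds: C3-C9 forms, N5-C4 forms, N5-C9 breaks. The double bond C3-C4 drops to a single bond. The reacting atoms C3, C4, N5 and C9 make a ring of four at the transition state.

B: What would one expect from the structures alone?

A: The forecaster mistook C3 for the nucleophilic end of the double bond, which in this enol is C4, and reasoned that C9 should be the only electrophile present. It reasoned that N5 would have no cause to reach for C4 until the carbon-carbon bond had come along. The forecaster pictured two stages through a single transition state, with the formyl carbon expected to bond to the enol carbon in the opening stage and the ring expected to close in the second. The forecaster argued that the enol and the amide would both give up their delocalization, and that the barrier should therefore be high. It reasoned that the attack on the amide carbonyl would be the costly part, so the transition state should be late.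

B: Then let us walk the path. Conventions, please.

A: For the energies, the level is B3LYP-D3(BJ)/def2-SVP in the gas phase and the energies are given in electronic energy, unless something else is named; a barrier is counted from the minimum at the reactant end of the path. For the bonds, bond orders are Wiberg bond orders in the IAO basis.

B: Where do the three changing bonds stand at a point in the opening part of the stretch?

A: By the calculation, 25% into the stretch of the path in which the bonds change, the electronic energy at B3LYP-D3(BJ)/def2-SVP in the gas phase stands at 33.0 kcal/mol above the minimum at the reactant end of the path; C3-C9 is 2.51 Å long (bond order 0.06), N5-C4 is 2.31 Å long (0.02), N5-C9 is 1.44 Å long (1.00).

B: Next I look for the top of the path. Where is it?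

A: By the calculation, the transition state comes at 60% of the stretch of the path in which the bonds change. On its position: the blind forecast that the transition state would be late does not hold: judged by how far the bond changes have come, the transition state is central.

B: How high is it?

A: The calculation gives a 65.9 kcal/mol barrier in electronic energy above the minimum at the reactant end of the path at B3LYP-D3(BJ)/def2-SVP in the gas phase. On the same geometry it gives a 64.9 kcal/mol barrier in electronic energy above the minimum at the reactant end of the path at ωB97M-V/def2-TZVP//B3LYP-D3(BJ)/def2-SVP in the gas phase.

B: And the forecast on that height?

A: On the height: the blind forecast of 42.0 kcal/mol for the barrier in electronic energy above the minimum at the reactant end of the path at B3LYP-D3(BJ)/def2-SVP in the gas phase came out 23.9 kcal/mol too low.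

B: Now past the top. I want the amide bond N5-C9 beside the two new bonds.

A: On the product side of the top, 74% into the stretch of the path in which the bonds change, the electronic energy at B3LYP-D3(BJ)/def2-SVP in the gas phase stands at 54.0 kcal/mol above the minimum at the reactant end of the path; C3-C9 is 1.61 Å long (bond order 0.84), N5-C4 is 1.61 Å long (0.82), N5-C9 is 1.68 Å long (0.59).

B: What does the calculation say on the sequence of the formyl carbon's two bonds?

A: For that pair, along the path N5-C9 lags behind C3-C9.

B: And for the two new bonds?

A: On that sequence: the blind forecast that C3-C9 would change before N5-C4 along the path stays open: the calculation does not settle it.

B: Which leaves the number of stages.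

A: On the shape of the path: the forecast that the path would run in two stages does not hold: along the path the bonds change in one stage.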